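How close can somebody get to this transition state with only the structures to go on?

Let us begin with what the forecaster could see, and what it could not. It had the structures, the bonds that change, the level, the medium and the question. Every number of the calculation stayed hidden from it. The reaction as drawn is `[CH:4]#[N+:2][CH2-:6].COC(OC)[C:9]#[C:5]C>>COC(OC)[C:9]1=[C:5](C)[CH2:6][N:2]=[CH:4]1`. As drawn, from left to right, this step is a 1,3-dipolar cycloaddition of a nitrile ylide to an alkyne. Partner A is `[CH:4]#[N+:2][CH2-:6]`, which bears N2, C4 and C6, and partner B is `C[C:5]#[C:9]C(OC)OC`, which bears C5 and C9.

Read the drawing slowly. In partner A, C4 carries one hydrogen and a triple bond to N2. N2 bears a formal positive charge, and C6 is a methylene end with a formal negative charge. In partner B, a triple bond joins C9 to C5. C5 bears a methyl group, and C9 bears a carbon with two methoxy groups. From left to right, C4-C9 and C6-C5 form as new bonds. The drawn product holds a five-membered ring with one nitrogen in it. In that drawing, a double bond joins C9 to C5 and another joins N2 to C4.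

From there the forecaster started to reason. It reasoned that the occupied frontier orbital of the ylide would lie high and would donate into the empty orbital of the alkyne. The forecaster reasoned that the methyl group on C5 would push electron density toward C9. The forecaster concluded that C5 should be the more electrophilic alkyne carbon. The forecaster expected the C6-C5 distance to be the shorter of the two at the transition state, since that bond should carry the main donor interaction. The forecaster judged that the reactivity of the ylide should settle the barrier above the complex of the two partners. It also expected a large release of energy on closing the ring, so the transition state should sit early with both forming bonds still long.

Now for the calculation, starting with the energy. The level is ωB97M-V/def2-TZVP//B3LYP-D3(BJ)/def2-SVP in the gas phase and the energies are given in electronic energy with zero-point energy, unless something else is named; a barrier is counted from the complex of the two partners. The calculation gives a 13.2 kcal/mol barrier in electronic energy with zero-point energy above the complex of the two partners at ωB97M-V/def2-TZVP//B3LYP-D3(BJ)/def2-SVP in the gas phase. The blind forecast of 9.0 kcal/mol for the barrier in electronic energy with zero-point energy above the complex of the two partners at ωB97M-V/def2-TZVP//B3LYP-D3(BJ)/def2-SVP in the gas phase lies 4.2 kcal/mol under the calculated value. The saddle point has a single imaginary frequency of 354i cm-1, and the path has a single stage. For the step as a whole, next comes a reaction energy in electronic energy with zero-point energy between the minima at the two ends of the path at ωB97M-V/def2-TZVP//B3LYP-D3(BJ)/def2-SVP in the gas phase that comes to -87.1 kcal/mol.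

Let us look at the geometry of the saddle point, one forming bond at a time. The optimised structure has a C4-C9 distance of 2.40 Å at the transition state. The forecast of 2.55 Å for C4-C9 is 0.15 Å longer than the calculated value and counts as a hit. On the other side of the ring, the same structure has a C6-C5 distance of 2.54 Å. The forecast of 2.25 Å for C6-C5 is 0.29 Å shorter than the calculated value. The guess that C6-C5 would be the shorter of the two forming bonds does not hold. For scale, compare a C4-C9 distance of 1.48 Å at the product end of the path and a C6-C5 distance of 1.51 Å.

What about the motion across the saddle point? C4-C9 makes up 48% of the stretching of the two forming bonds in the imaginary mode, and C6-C5 makes up 52% of the stretching of the two forming bonds in the imaginary mode.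

That leaves the question of how far the bonds have come, which needs a measure. Bond orders are Wiberg bond orders in the IAO basis and charges are IAO charges, at B3LYP-D3(BJ)/def2-SVP. Inside the two partners, the computed structure has a C9-C5 bond order of 2.58 at the transition state and an N2-C6 bond order of 1.48. Between them, the new contacts show a C4-C9 bond order of 0.20 and a C6-C5 bond order of 0.19. C6-C5 and C4-C9 are about equally far along at the transition state, with a synchronicity of 0.99 at the transition state. On average the two forming bonds stand at 19% of their change in bond order at the transition state. The blind forecast that the transition state would be early holds: the transition state is early.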